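`C=CC[N+:4](=[CH2:2])[O-:9].N#CC[CH:6]=[CH2:1]>>C=CC[N:4]1[CH2:2][CH2:1][C@@H:6](CC#N)[O:9]1`

`CC[N+:4](=[CH2:2])[O-:9].N#CC[CH:6]=[CH2:1]>>CC[N:4]1[CH2:2][CH2:1][C@H:6](CC#N)[O:9]1`

One class holds both reactions shown: taken from left to right as drawn, either one is a 1,3-dipolar cycloaddition of a nitrone to an alkene.

The allyl member and the ethyl member share their alkene: a methylene end, C1, double-bonded to C6, and C6 carries a cyanomethyl group. On the left-hand side of each reaction that alkene stands beside a nitrone, whose N4 is double-bonded to the methylene carbon C2 and single-bonded to O9, with a formal plus charge on N4 and a formal minus charge on O9. On the right-hand side of each there is one molecule, and the formal charges are gone. It has two bonds that the left-hand side lacks: C2-C1 forms, joining the nitrone's carbon to the alkene's methylene end, and O9-C6 forms, joining the nitrone's oxygen to the substituted alkene carbon. C2-N4 drops to a single bond, and C1-C6 drops to a single bond. The ring closed this way has five atoms: N4, C2, C1, C6 and O9. The one group that is changed is an ethyl group in the ethyl member and an allyl group in the allyl member. On the left-hand side it is bonded directly to N4, an end of C2-N4; on the right-hand side it is bonded to the same atom, now the ring nitrogen.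

Gas phase and electronic energy are common to the four reaction energies; reaction energies are ranked with their signs, the more negative being the lower, and not ranked at 1.0 kcal/mol or less apart; the structures of reactants and products were optimised once, at B3LYP-D3(BJ)/def2-SVP, and both levels use them; either member's reaction energy is a difference between the separate, relaxed molecules of the two sides: right-hand side less left-hand side.

The allyl member has a reaction energy of -30.3 kcal/mol at B3LYP/def2-SVP, the ethyl member one of -26.8 kcal/mol, so that the allyl member lies 3.5 kcal/mol lower.

The reaction energies at B3LYP-D3(BJ)/def2-SVP are -35.6 kcal/mol (the allyl member) and -33.5 kcal/mol (the ethyl member); the two differ by 2.1 kcal/mol, with the allyl member the lower.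

The difference, the ethyl member's reaction energy less the allyl member's, is itself a reaction energy: that of a formal exchange, the ethyl member's reaction run forwards and the allyl member's run backwards.

Between B3LYP/def2-SVP and B3LYP-D3(BJ)/def2-SVP the shifts in reaction energy are -5.3 kcal/mol for the allyl member, -6.7 kcal/mol for the ethyl member: the difference goes from +3.5 kcal/mol to +2.1 kcal/mol, a change of 1.4 kcal/mol.

The count for this class covers 286 pairs built from 353 reactions: a pair's difference changes by a median of 0.7 kcal/mol, against 6.9 kcal/mol for a reaction energy alone, both as sizes; in eight pairs out of ten the change is 1.4 kcal/mol or less; for the 188 pairs that can be ranked at B3LYP/def2-SVP, the ranking at B3LYP-D3(BJ)/def2-SVP is the same in 165, reversed in 2 and too close to call in 21; this pair was itself counted.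

If a further pair from the class is to be judged, no correction is applied: the difference at B3LYP/def2-SVP is taken over at B3LYP-D3(BJ)/def2-SVP, and eight times out of ten that misses by 1.4 kcal/mol or less; of the 188 ranked pairs the ranking survives in 165; single reaction energies are shifted at least twice as much, 6.9 kcal/mol against 0.7 kcal/mol in the median; the accuracy of either level is not what these counts test.

The rule, applied to this pair, misses by 1.4 kcal/mol, within the 1.4 kcal/mol allowed; at B3LYP/def2-SVP as at B3LYP-D3(BJ)/def2-SVP, the lower reaction energy belongs to the allyl member.

How often such an estimate holds was counted on some computed cases of the class; for further cases it may hold less often.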